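In `C/[C:5]([C:6]#N)=[C:4](\N)[N:1](C)N` the double bond C4-C5 carries four groups. C5 holds a methyl group and the cyano carbon C6. C4 holds an amino group and the nitrogen N1, which itself bears a methyl group and an amino group. C6 and N1 thus sit on neighbouring carbons of the double bond.

What has to happen to reach `C[N:1](N)[C:6]#N` and `C[C:5]#[C:4]N`? The cyano group leaves its carbon and ends up on the nitrogen: N1-C6 forms, C5-C6 breaks and N1-C4 breaks. What remains of the alkene, C4 with its amino group and C5 with its methyl group, is drawn as an alkyne, so C4-C5 goes from a double bond as drawn to a triple bond as drawn.

Which atoms take part at the saddle point? N1, C4, C5 and C6, and there these reacting atoms form a ring of four atoms.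

How high is the barrier of this step, and how does the number differ between levels? The saddle point and the minima on both sides of it were optimised at B3LYP-D3(BJ)/def2-SVP; every other level is a single point on those structures. One convention comes first: barriers are counted from the minimum at the reactant end of the path; unless something else is named they are given in electronic energy, in the gas phase, at B3LYP-D3(BJ)/def2-SVP.

What does leaving out the dispersion correction do? The calculation finds that in electronic energy in the gas phase, the change from B3LYP-D3(BJ)/def2-SVP to B3LYP/def2-SVP//B3LYP-D3(BJ)/def2-SVP moves the barrier, counted from the minimum at the reactant end of the path, by 0.4 kcal/mol, which counts as about the same.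

What does the second of the other levels do? Here, in electronic energy in the gas phase, the change from B3LYP-D3(BJ)/def2-SVP to M06-2X/def2-TZVP//B3LYP-D3(BJ)/def2-SVP raises the barrier, counted from the minimum at the reactant end of the path, by 4.5 kcal/mol.

And the third? For this level, in electronic energy in the gas phase, the change from B3LYP-D3(BJ)/def2-SVP to ωB97M-V/def2-TZVP//B3LYP-D3(BJ)/def2-SVP raises the barrier, counted from the minimum at the reactant end of the path, by 2.7 kcal/mol.

Which barriers stand behind these shifts? As computed, the barrier in electronic energy above the minimum at the reactant end of the path in the gas phase, always with the saddle point and the minima on both sides as optimised at B3LYP-D3(BJ)/def2-SVP, comes to 86.3 kcal/mol at B3LYP-D3(BJ)/def2-SVP, 85.9 kcal/mol at B3LYP/def2-SVP, 90.8 kcal/mol at M06-2X/def2-TZVP and 89.0 kcal/mol at ωB97M-V/def2-TZVP.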